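`Fc1cc(F)cc([C:5]#[N+:8][S-:4])c1.FC(F)(F)[C:1]#[CH:9]>>Fc1cc(F)cc(-[c:5]2[n:8][s:4][c:1](C(F)(F)F)[cH:9]2)c1`

`COC[C:5]#[N+:8][S-:4].FC(F)(F)[C:1]#[CH:9]>>COC[c:5]1[n:8][s:4][c:1](C(F)(F)F)[cH:9]1`

The pair shown is made of two reactions of a single class: each time, from left to right as drawn, a 1,3-dipolar cycloaddition of a nitrile sulfide to an alkyne.

The single change between the two structures is the group on C5: the 3,5-difluorophenyl member carries a 3,5-difluorophenyl group there, the methoxymethyl member a methoxymethyl group. On the left-hand side of each reaction stand two separate molecules. One is the nitrile sulfide, with C5, N8 and S4 linked in that sequence, a triple bond C5-N8, a positive formal charge on N8 and a negative one on S4. The other is the alkyne, the same in both members, with a triple bond C9-C1, a hydrogen on C9 and a trifluoromethyl group on C1. On the right-hand side stands one molecule with a five-membered ring. Its ring atoms, in sequence, are C5, N8, S4, C1 and C9, and the formal charges are gone. Two bonds are new: C5-C9 and S4-C1. No bond is drawn as broken. C5-N8 and C9-C1 are triple on the left-hand side and ring bonds on the right-hand side. The changed group is bonded directly to C5 on both sides, so it stands on an atom whose bonds change: C5 is first the carbon end of the nitrile sulfide, then a ring carbon holding the new bond to C9. In the 3,5-difluorophenyl member the atom bonded to C5 is a ring carbon of the benzene ring, and the two fluorines stand on ring carbons two bonds away from it. In the methoxymethyl member the atom bonded to C5 is a methylene carbon, with the oxygen next to it and a methyl group on that oxygen.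

Two reaction energies within 1.0 kcal/mol of each other are too close to call; otherwise the more negative one is named as the lower; both reaction energies are defined alike: the difference between the separate, relaxed molecules of the two sides, with the left-hand side subtracted; neither kind of energy has structures of its own: structures and harmonic frequencies are those of B3LYP-D3(BJ)/def2-SVP; what is compared throughout is the reaction energy at B3LYP-D3(BJ)/def2-SVP in the gas phase; the conditions behind a free energy are an ideal gas at 1 atm for each molecule, and 298.15 K; a product that is one molecule has less free motion than the two reactants had, and only the free energy counts that loss of entropy.

The reaction energies in electronic energy are -85.8 kcal/mol (the 3,5-difluorophenyl member) and -87.8 kcal/mol (the methoxymethyl member); the methoxymethyl member's reaction energy is the lower of the two, by 2.0 kcal/mol.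

Taken in free energy, the reaction energy is -69.6 kcal/mol in the 3,5-difluorophenyl member's case and -71.0 kcal/mol in the methoxymethyl member's, so that the methoxymethyl member lies 1.4 kcal/mol lower.

Run the methoxymethyl member's reaction forwards and the 3,5-difluorophenyl member's backwards, on paper: the energy of that exchange is the methoxymethyl member's reaction energy less the 3,5-difluorophenyl member's.

Between electronic energy and free energy the shifts in reaction energy are +16.2 kcal/mol for the 3,5-difluorophenyl member, +16.8 kcal/mol for the methoxymethyl member; the difference between the two changes by 0.6 kcal/mol, from -2.0 kcal/mol to -1.4 kcal/mol.

For 434 counted pairs from 325 reactions of the class, a reaction energy shifts by 17.2 kcal/mol in the median, a difference by 0.4 kcal/mol (sizes only); eight in ten differences change by 0.9 kcal/mol at most; ranking is possible in electronic energy for 229 pairs: in free energy the ranking comes out the same in 205, opposite in none, too close to call in 24; this pair is one of the pairs counted for the class.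

In the case of one more pair from this class, take the difference as it stands in electronic energy and use that value in free energy: eight pairs out of ten stay within 0.9 kcal/mol; in 205 of the 229 ranked pairs the lower member stays the same; single reaction energies are shifted at least twice as much, 17.2 kcal/mol against 0.4 kcal/mol in the median; what is measured is the change of the kind of energy, not the error of the harmonic treatment.

Carried over unchanged, this pair's difference would be off by 0.6 kcal/mol, within the 0.9 kcal/mol allowed; the methoxymethyl member stays the lower member, in electronic energy and in free energy.

How often such an estimate holds was counted on some computed cases of the class; for further cases it may hold less often.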